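`C[Si](C)(C)[C@@H:3]1[C:5](=O)[CH:7]=[C:8]1c1ccoc1`

A: A trimethylsilyl group and one hydrogen sit on C3, and a furan ring sits on C8. C7 bears one hydrogen. C5 is the carbonyl carbon, bonded to C3 and to C7. These four carbons form a four-membered ring, with the double bond between C7 and C8. The step as drawn is `C[Si](C)(C)[C@@H:3]1[C:5](=O)[CH:7]=[C:8]1c1ccoc1>>C[Si](C)(C)/[CH:3]=[C:8](\c1ccoc1)[CH:7]=[C:5]=O`.

B: What kind of step is this, as drawn?

A: As drawn, from left to right, this step is an electrocyclic ring opening of a cyclobutenone to a vinylketene.

B: Then read the bonds off the two sides. The trimethylsilyl group stays on C3 and the furan ring stays on C8, and C5 keeps its oxygen.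

A: C5-C3 breaks, and the four-membered ring is gone on the right-hand side. There the chain runs from C3 through C8 and C7 to C5, and C5 ends in a double bond to oxygen. So C5-C7 gains double-bond character, C8-C3 rises to a double bond, and C7-C8 drops to a single bond.

B: Then C5-C3 is the bond to follow along the path, and the numbers need a common footing.

A: The level is B3LYP-D3(BJ)/def2-SVP in the gas phase and the energies are given in electronic energy, unless something else is named; a barrier is counted from the minimum at the reactant end of the path. Charges are IAO charges and bond orders are Wiberg bond orders in the IAO basis.

B: Where does C5-C3 stand at the start of the stretch in which the bonds change?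

A: At 1% of the stretch of the path in which the bonds change the electronic energy at B3LYP-D3(BJ)/def2-SVP in the gas phase is 10.1 kcal/mol above the minimum at the reactant end of the path, with C5-C3 at 1.65 Å (bond order 0.87).

B: Stay with C5-C3, which joins the carbonyl carbon to the silyl-bearing carbon. At which point of the stretch is this bond changed by half?

A: C5-C3 is half changed at 53% of the stretch of the path in which the bonds change.

B: Where does the transition state lie?

A: The transition state lies at 58% of that stretch, and judged by how far the bond changes have come, the transition state is central.

B: How high does the climb to it go?

A: The calculation gives a barrier of 24.5 kcal/mol in electronic energy above the minimum at the reactant end of the path at B3LYP-D3(BJ)/def2-SVP in the gas phase. Beside it stands a barrier of 27.3 kcal/mol in electronic energy above the minimum at the reactant end of the path at ωB97M-V/def2-TZVP//B3LYP-D3(BJ)/def2-SVP in the gas phase. The path runs in one stage.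

B: Now C5-C3 again, at the close of the stretch: how long is it there, and what energy goes with that?

A: At 100% of the stretch of the path in which the bonds change the electronic energy at B3LYP-D3(BJ)/def2-SVP in the gas phase is 15.5 kcal/mol above the minimum at the reactant end of the path, with C5-C3 at 2.51 Å (bond order 0.10). The point at 100% of that stretch is not the path's end: its energy stands 11.9 kcal/mol above the minimum at the product end of the path. The step has a reaction energy of 3.6 kcal/mol in electronic energy between the minima at the two ends of the path at B3LYP-D3(BJ)/def2-SVP in the gas phase.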